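`[H]/N=C(\C[CH:3]=[CH2:8])[CH:7]=[C:4]=O>>[H]/N=C1\C[CH:3]2[C:4](=O)[CH:7]1[CH2:8]2`

Of the carbon atoms that join in ring closure, does the central carbon of the ketene group undergo the largest change of charge toward the negative side on the way to the transition state?

As drawn, the reactant `[H]/N=C(\C[CH:3]=[CH2:8])[CH:7]=[C:4]=O` is an open chain: an imine carbon bears a ketene group on one side and an allyl group on the other. The product `[H]/N=C1\C[CH:3]2[C:4](=O)[CH:7]1[CH2:8]2` is a bicyclic ketone that keeps the imine. Two bonds form, C7-C8 and C3-C4, and they close a cyclobutanone ring.

Reactant end of the path, transition state, product end: in that order, the labelled atoms' IAO charges, at B3LYP-D3(BJ)/def2-SVP, in e: C7 -0.36, -0.21, -0.18; C4 0.44, 0.34, 0.39; C3 -0.13, -0.15, -0.16; C8 -0.29, -0.16, -0.24.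

C4 is the carbonyl carbon of the ketene group, placed between the oxygen atom and C7, and in the calculation the largest shift toward negative charge among the labelled atoms on the way to the transition state is C4's: 0.10 e. C7 is the ketene carbon attached to the imine carbon, and C8 is the terminal methylene carbon of the allyl group; among the labelled atoms C7 and C8 have become more positive on the way to the transition state, by 0.15 e and 0.13 e, more than any other.

Once more in the order reactant end of the path, transition state, product end, the bonds that change have these Wiberg orders (IAO basis, at B3LYP-D3(BJ)/def2-SVP): C7-C8 0.00, 0.36, 0.95; C3-C4 0.00, 0.69, 0.93; C7-C4 1.64, 1.23, 0.91; C3-C8 1.98, 1.19, 0.97.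

C3-C4 links the inner alkene carbon of the allyl group to the ketene carbonyl carbon, whereas C7-C8 links the two outer carbons of the reacting ring of four atoms; of the bonds that form or break, C3-C4, which forms, has come furthest at the transition state, 75% of its change in bond order, and C7-C8, which forms, least, 38%. The synchronicity at the transition state is 0.68: it is counted only over the bonds that form or break (C7-C8 and C3-C4), not over those that only change their order, and 1 would mean that all of them have gone through the same share of their change in bond order. The Wiberg orders of an atom's own changing bonds, summed at the reactant end of the path, then at the transition state, then at the product end: C4 (C3-C4 and C7-C4): 1.64, 1.92, 1.84, with a value at the transition state that is neither its lowest nor its highest by as much as 0.10; C7 (C7-C8 and C7-C4): 1.64, 1.59, 1.86, with a value at the transition state that is neither its lowest nor its highest by as much as 0.10; C8 (C7-C8 and C3-C8): 1.98, 1.55, 1.92, with its lowest value at the transition state.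

For this closure of the allyl alkene onto the ketene group, the computed path has a barrier in electronic energy above the minimum at the reactant end of the path at ωB97M-V/def2-TZVP//B3LYP-D3(BJ)/def2-SVP in the gas phase that comes to 33.2 kcal/mol.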